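`[Ru:1]<-1([Cl:3])([Cl:2])(<-[CH:5]([C@@H]2O[C@@H]2/C=C/C#CC#CC#CC)=[CH2:4]1)(=[CH:6]c1ccc(F)cc1)<-[P](C1CCCCC1)(C1CCCCC1)C1CCCCC1`

The organic partner is the alkene C5-C4, held side-on by Ru1 in `[Ru:1]<-1([Cl:3])([Cl:2])(<-[CH:5]([C@@H]2O[C@@H]2/C=C/C#CC#CC#CC)=[CH2:4]1)(=[CH:6]c1ccc(F)cc1)<-[P](C1CCCCC1)(C1CCCCC1)C1CCCCC1>>[Ru:1]1([Cl:3])(<-[P](C2CCCCC2)(C2CCCCC2)C2CCCCC2)([Cl:2])[C@@H:6](c2ccc(cc2)F)[CH2:4][C@@H:5]1[C@H]1[C@H](O1)/C=C/C#CC#CC#CC`. C4 is a terminal methylene, while C5 bears an epoxide ring whose other carbon carries an alkenyl polyyne chain. C6 is the carbene carbon, double-bonded to Ru1 and bearing a para-fluorophenyl group. In the starting complex Ru1 bears tricyclohexylphosphine and two chloride ligands. What happens here is a cycloaddition of a bound alkene to a ruthenium-carbon double bond. In the drawing C6-C4 forms; the side-on hold of the alkene gives way to a bond from C5 to Ru1. After the step, Ru1, C6, C4 and C5 make up a single metallacycle, with the para-fluorophenyl group on C6 and the epoxide ring on C5; the phosphine and both chlorides stay on Ru1, and the epoxide and its chain keep all their bonds. A neural network potential named OrbMol v2 produced both energies and geometries; OrbMol v2 aims to copy ωB97M-V/def2-TZVPD, and a small network taught at this level on similar steps corrected energies and geometries alike. All three points were computed with paired spins, as a singlet.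

The forecaster had the structures, the type of step, the method and a remark on the start, but no number. The forecaster read the phosphine and chlorides as making the metal electron-rich enough for ring closure, though less so than a stronger carbene-type donor, and it therefore looked for a moderate barrier and a metallacycle without strong stabilisation. It pictured the bound alkene rotating into alignment with the metal-carbene bond while the chlorides moved toward a mutually opposed arrangement. Closure cost C6 the conjugation of its aryl ring with the carbene, which in its view raised both the barrier and the reaction energy, while the fluorine did little. The new bond formed at the unhindered terminal C4, which helped, and the epoxide on C5 offered mild electron withdrawal but set its bulk beside the phosphine and chlorides; the remote chain stayed a spectator. The substituents on C5 and C6 added some strain and crowding across the ring, though no severe clash. New sigma bonds, offset by strain and lost conjugation, led it to place the ring slightly above the alkene complex, with a saddle central to slightly early.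

Barriers count from the starting form, in gas-phase electronic energy. The step opens with a climb of 2.7 kcal/mol to the saddle point. A single initial conformer underlies the barrier. For the barrier the guess stood at 11.0 kcal/mol, 8.3 kcal/mol too high. The step ends 2.2 kcal/mol below its start, and on the end minus the start the forecaster gave 3.0 kcal/mol, which is 5.2 kcal/mol too high. The metallacycle then faces a barrier of 4.9 kcal/mol for the way back. In one direction, forward or back, the barrier is near the error of the method. Zero-point energy is left out of the electronic energies.

The geometry is followed through the ring atoms. At the saddle point C6-C4 is 2.05 Å, after the step 1.57 Å, and for C6-C4 in the transition structure the guess stood at 2.12 Å, 0.07 Å too long. C5-C4 moves from 1.36 Å before the step to 1.42 Å in the transition structure and to 1.59 Å after the step. Ru1-C5 passes from 2.11 Å at the saddle point to 1.95 Å after the step. Ru1-C6 passes from 1.83 Å before the step to 1.86 Å in the transition state and to 1.97 Å after the step. Ru1-C4 is 2.25 Å at the saddle and 2.22 Å after the step, and at the end C4 touches Ru1, though no bond is drawn. The angle C6-Ru1-C5 is 111° before the step, 97° in the transition structure and 88° after the step, and the angle Cl2-Ru1-Cl3 is 172° before the step, 172° at the transition state and 178° after the step.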